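Look at the reaction as it is drawn: `N(/[H])=C(\NCC(O)=O)NCCNC(=O)c1ccc(cc1)-[c:10]1[n:6][n:5][c:7](C)[n:8][n:3]1.[CH:9](OC)=[CH2:1]>>N(CCNC(=O)c1ccc([C@@:10]23[CH2:1][C@@H:9](OC)[C@:7](C)([N:8]=[N:3]3)[N:5]=[N:6]2)cc1)/C(=N\[H])NCC(=O)O`. On the left you have the substrate, whose six-membered ring holds four nitrogens and two carbons. One ring carbon, C10, carries the aryl group with the long side chain behind it, and the other, C7, carries a methyl group. Beside it stands the methyl vinyl ether, with the methoxy group on C9 and a methylene end at C1. What changes between the two sides? C10-C1 forms and C7-C9 forms, C1-C9 turns into a single bond, and N5-N6 and N3-N8 rise to double bonds. The drawing shows a cycloaddition of an alkene to a tetrazine, as far as the bicycle that still holds nitrogen.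

Now put yourself in the place of somebody who has only these drawings. The forecaster had the drawings, the bonds that change, the method and the questions, but no number. Which new bond should be the shorter at the transition state? The forecaster reasoned that the ether oxygen would donate into the double bond and make C1 the nucleophilic end. It expected a clearly asynchronous transition state. It thought C10 the more electrophilic ring carbon on the mistaken premise that the aryl group could help carry the developing charge, whereas attack at C10 puts that charge on the rest of the tetrazine ring and takes the aryl group out of conjugation. It expected C10-C1 to be a little shorter than in a symmetric case. The forecaster argued that the methyl group on C7 and the methoxy group on C9 would keep C7-C9 clearly longer. And the barrier? The forecaster reasoned from the parent tetrazine with a simple alkene. It thought that the methyl group would raise that barrier slightly and that the enol ether would lower it. It also reasoned that attractive dispersion between the two partners would help.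

So how high is the barrier?

OrbMol v2 (a neural network potential) yielded energies and structures. The potential imitates ωB97M-V/def2-TZVPD. Geometries and energies both include a correction from a small network taught on like steps at the potential's target DFT level. Values are gas-phase electronic energy, counted from the separate molecules. The reactants face a 15.3 kcal/mol barrier. The blind guess of 10.5 kcal/mol for the barrier ended up 4.8 kcal/mol too low. Across the step you find a -16.7 kcal/mol reaction energy between the isolated, relaxed molecules of the two sides. A single initial conformer stands behind the barrier.

Now look at the transition state itself. The charges and the Wiberg bond orders are those of GFN2-xTB. Where does the charge sit? The methyl vinyl ether has given up electron density at the saddle point, and the substrate has taken up electron density at the transition state. Take the old alkene bond next: the saddle point shows a bond order of 1.43 for C1-C9 at the saddle. In the ring, the two carbon-nitrogen bonds at C10 show a bond order of 1.19 for N6-C10 and a bond order of 1.17 for C10-N3. Those at C7 show a bond order of 1.24 for C7-N5 and a bond order of 1.24 for C7-N8. Between the nitrogens you read a bond order of 1.54 for N5-N6 and a bond order of 1.56 for N3-N8. The new bonds carry a bond order of 0.41 for C10-C1 and a bond order of 0.26 for C7-C9.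

What about the distances? Take C10-C1 on its own: the saddle point has C10-C1 at 1.99 Å at the saddle point. The forecast of 2.07 Å for C10-C1 ended up 0.08 Å too long. In the product this bond stands at a C10-C1 distance of 1.55 Å at the path's product end. Turn to C7-C9, and you find a C7-C9 distance of 1.56 Å at the product end of the path in the product. The saddle point has C7-C9 of length 2.20 Å. The guess of 2.47 Å for C7-C9 was 0.27 Å too long.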